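`COC[CH2:3][CH2:4][O:7][C:6](SC)=[S:2]`

C3 carries H3 and a methoxymethyl group. Its neighbour C4 is a methylene carbon bound to O7, and O7 is bound to C6. C6 carries S2 by a double bond, and a methylthio group as well.

The reaction as drawn is `COC[CH2:3][CH2:4][O:7][C:6](SC)=[S:2]>>COC[CH:3]=[CH2:4].CS[C:6](=[O:7])[SH:2]`.

As drawn, from left to right, this step is a Chugaev elimination.

H3-S2 forms, while H3-C3 and C4-O7 break. C3-C4 rises to a double bond, O7-C6 rises to a double bond, and C6-S2 drops to a single bond.

The forecaster reasoned that these bond changes belong to one event, and it expected a single transition state with no intermediate. The forecaster argued that the primary carbon C4 would carry a partial positive charge poorly. That should push the barrier up, but the forecaster thought the sulfur S2 should keep it beneath that of a simple ester pyrolysis. The forecaster reasoned that the loosening of C4-O7 would set the polar character of the transition state, so it expected C4-O7 to change before H3-C3. It expected the transition state to lie midway between the two ends, since the heavy atoms and the hydrogen should both have moved part of the way there.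

The level is B3LYP-D3(BJ)/def2-SVP in the gas phase and the energies are given in electronic energy, unless something else is named; a barrier is counted from the minimum at the reactant end of the path. By bond order is meant the Wiberg bond order in the IAO basis.

Where do H3-S2, H3-C3 and C4-O7 stand at the low end of the stretch? At 2% of the stretch of the path in which the bonds change the electronic energy at B3LYP-D3(BJ)/def2-SVP in the gas phase is 23.3 kcal/mol above the minimum at the reactant end of the path, with H3-S2 at 2.21 Å (bond order 0.05), H3-C3 at 1.10 Å (0.89), C4-O7 at 1.55 Å (0.84).

How many stages does the path have? The blind forecast that the path would run in one stage holds: the path runs in one stage.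

Where does the transition state lie? The transition state comes at 53% of the stretch of the path in which the bonds change. The blind forecast that the transition state would be central holds: judged by how far the bond changes have come at the transition state, 47% on average (under 40% early, over 60% late), the transition state is central; the per cent of the stretch says where it lies on the way, which is another measure.

How high is the saddle point? The calculation gives a 47.3 kcal/mol barrier in electronic energy above the minimum at the reactant end of the path at ωB97M-V/def2-TZVP//B3LYP-D3(BJ)/def2-SVP in the gas phase. On the path itself the climb comes to a 41.4 kcal/mol barrier in electronic energy above the minimum at the reactant end of the path at B3LYP-D3(BJ)/def2-SVP in the gas phase. The blind forecast of 35.0 kcal/mol for the barrier in electronic energy above the minimum at the reactant end of the path at B3LYP-D3(BJ)/def2-SVP in the gas phase was 6.4 kcal/mol too low.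

In what sequence do C4-O7 and H3-C3 change? C4-O7 is half changed at 43% of the stretch of the path in which the bonds change. H3-C3 is half changed at 57% of that stretch. At the transition state, H3-C3 is less advanced than C4-O7. The blind forecast that C4-O7 would change before H3-C3 along the path has the numbers leaning for it: they put C4-O7 ahead, though not by enough on every measure for a firm call.

How do H3-S2, H3-C3 and C4-O7 stand toward the close of the stretch? At 96% of the stretch of the path in which the bonds change the electronic energy at B3LYP-D3(BJ)/def2-SVP in the gas phase is 27.1 kcal/mol above the minimum at the reactant end of the path, with H3-S2 at 1.36 Å (bond order 0.90), H3-C3 at 1.96 Å (0.06), C4-O7 at 2.39 Å (0.04).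

The point at 96% of that stretch is not the path's end: its energy stands 12.6 kcal/mol above the minimum at the product end of the path. The step has a reaction energy of 14.5 kcal/mol in electronic energy between the minima at the two ends of the path at B3LYP-D3(BJ)/def2-SVP in the gas phase.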